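`FC(F)(F)/[CH:7]=[CH:3]/[CH:5]=[CH2:1].C[C:4]([N+](=O)[O-])=[CH2:9]`

Six carbons carry all the change here: C1, C5, C3 and C7 of the diene `[CH2:1]=[CH:5]/[CH:3]=[CH:7]/C(F)(F)F`, and C4 and C9 of the nitroalkene `[CH2:9]=[C:4](C)[N+](=O)[O-]`. At the saddle point these six reacting atoms form a ring, and its shape is endo. C1-C4 forms and C7-C9 forms. C1-C5 drops to a single bond, C3-C7 drops to a single bond, C4-C9 drops to a single bond, and C5-C3 rises to a double bond. What comes out is the cyclohexene `C[C@:4]1([N+](=O)[O-])[CH2:1][CH:5]=[CH:3][C@@H:7](C(F)(F)F)[CH2:9]1`, with the methyl and the nitro group both on C4 and the trifluoromethyl group on C7.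

As someone who makes compounds, I want one thing from a calculation: how high is the barrier? The trouble is that this question has several honest answers for the same saddle point. Which kind of energy is meant, and which method gave it? A convention comes first: unless something else is named, an energy here is an electronic energy at ωB97M-V/def2-TZVP on geometries from B3LYP-D3(BJ)/def2-SVP in the gas phase, and a barrier is counted from the separated molecules.

On that footing the climb comes out as a barrier in electronic energy above the separated molecules at ωB97M-V/def2-TZVP//B3LYP-D3(BJ)/def2-SVP in the gas phase that comes to 17.8 kcal/mol. Adding the vibrations at rest leads to a barrier in electronic energy with zero-point energy above the separated molecules at ωB97M-V/def2-TZVP//B3LYP-D3(BJ)/def2-SVP in the gas phase that comes to 19.6 kcal/mol. The thermal terms then give a barrier in enthalpy above the separated molecules at ωB97M-V/def2-TZVP//B3LYP-D3(BJ)/def2-SVP in the gas phase that comes to 18.7 kcal/mol.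

How does the picture look in free energy? Here the calculation arrives at a barrier in free energy (harmonic, 1 atm) above the separated molecules at ωB97M-V/def2-TZVP//B3LYP-D3(BJ)/def2-SVP in the gas phase that comes to 33.7 kcal/mol. Seen as a step, going from electronic energy to free energy (harmonic, 1 atm) at B3LYP-D3(BJ)/def2-SVP in the gas phase raises the barrier, counted from the separated molecules, by 15.9 kcal/mol.

Soft vibrations can be handled in another way. In the treatment after Grimme, the entropy of each vibration is placed between that of a harmonic oscillator and that of a free rotor, moving toward the rotor as the vibration gets softer, while zero-point energy and enthalpy are left harmonic. With it the result is a barrier in free energy (low modes after Grimme, 1 atm) above the separated molecules at ωB97M-V/def2-TZVP//B3LYP-D3(BJ)/def2-SVP in the gas phase that comes to 34.0 kcal/mol. Changing the standard state as well gives a barrier in free energy (low modes after Grimme, 1 M) above the separated molecules at ωB97M-V/def2-TZVP//B3LYP-D3(BJ)/def2-SVP in the gas phase that comes to 32.1 kcal/mol, and the plain harmonic count in that state gives a barrier in free energy (harmonic, 1 M) above the separated molecules at ωB97M-V/def2-TZVP//B3LYP-D3(BJ)/def2-SVP in the gas phase that comes to 31.8 kcal/mol.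

Next comes the method, with the geometries left untouched. Side by side, keeping the structures of the saddle point and of the minima on both sides as B3LYP-D3(BJ)/def2-SVP gave them, the barrier in electronic energy above the separated molecules in the gas phase is 10.1 kcal/mol at B3LYP-D3(BJ)/def2-SVP, 16.7 kcal/mol at M06-2X/def2-TZVP, 8.6 kcal/mol at PBE0-D3(BJ)/def2-SVP, 14.2 kcal/mol at ωB97X-D/def2-SVP and 17.8 kcal/mol at ωB97M-V/def2-TZVP. Against the method that made the geometries, going from B3LYP-D3(BJ)/def2-SVP to M06-2X/def2-TZVP//B3LYP-D3(BJ)/def2-SVP, in electronic energy in the gas phase, raises the barrier, counted from the separated molecules, by 6.6 kcal/mol. For the second one, going from B3LYP-D3(BJ)/def2-SVP to PBE0-D3(BJ)/def2-SVP//B3LYP-D3(BJ)/def2-SVP, in electronic energy in the gas phase, lowers the barrier, counted from the separated molecules, by 1.5 kcal/mol. For the third, going from B3LYP-D3(BJ)/def2-SVP to ωB97X-D/def2-SVP//B3LYP-D3(BJ)/def2-SVP, in electronic energy in the gas phase, raises the barrier, counted from the separated molecules, by 4.1 kcal/mol.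

What does a surrounding solvent do to the number? For the polar case, going from the gas phase to the SMD (solvation model based on density) continuum model of acetonitrile at B3LYP-D3(BJ)/def2-SVP, in electronic energy, moves the barrier, counted from the separated molecules, by 0.8 kcal/mol, which counts as about the same, and going from the gas phase to a conductor-like polarizable continuum model of acetonitrile at B3LYP-D3(BJ)/def2-SVP, in electronic energy, moves the barrier, counted from the separated molecules, by 0.3 kcal/mol, which counts as about the same. For the hydrocarbon, going from the gas phase to the SMD (solvation model based on density) continuum model of toluene at B3LYP-D3(BJ)/def2-SVP, in electronic energy, moves the barrier, counted from the separated molecules, by 0.2 kcal/mol, which counts as about the same, and going from the gas phase to a conductor-like polarizable continuum model of toluene at B3LYP-D3(BJ)/def2-SVP, in electronic energy, moves the barrier, counted from the separated molecules, by 0.1 kcal/mol, which counts as about the same.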